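The forecaster thought at first sight that the methyl group on the alkyne would make this path a dear one. Before that thought can be weighed, the step itself has to be on the table: `COc1cccc([C:1]#[N+:6][O-:9])c1.C[C:3]#[CH:5]>>COc1cccc(-[c:1]2[n:6][o:9][cH:5][c:3]2C)c1`. The step drawn here, read from left to right, is a 1,3-dipolar cycloaddition of a nitrile oxide to an alkyne. Who brings which atoms? In this drawing, partner A is `COc1cccc([C:1]#[N+:6][O-:9])c1`, which bears C1, N6 and O9, and partner B is `[CH:5]#[C:3]C`, which bears C3 and C5. The methyl group sits on C3, and C5 carries the alkyne hydrogen. C1 carries a benzene ring with a methoxy group in the meta position. Reading the product, two new bonds must form, C1-C3 and O9-C5, and a ring of five atoms closes: C1, N6, O9, C5 and C3. C3 is bonded to C1 in the product, so the methyl group and the benzene ring end up on neighbouring ring atoms.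

What can be argued from that much alone? The forecaster reasoned toward three things: the height of the barrier, the lengths of the two forming bonds and the look of the transition state. The forecaster reasoned that a free-energy barrier would be an electronic climb with an entropic penalty on top. It reasoned that placing the carbon-carbon bond on the methyl-bearing carbon should cost something extra. The forecaster judged the carbon-oxygen contact to be the weaker of the two. O9-C5 was expected to be the longer forming bond at the transition state, with C1-C3 the shorter. The forecaster pictured both forming bonds still long and the alkyne only slightly bent. It concluded that the transition state would be early.

Each of these claims needs checking against a real structure, so the first thing to establish is whether there is a saddle point to measure. The calculation locates a transition state with a single imaginary frequency of 458i cm-1, and the path runs in one stage.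

How long is the carbon-carbon contact there? The optimised structure has C1-C3 measuring 2.23 Å at the transition state. The forecast of 2.22 Å for C1-C3 turned out 0.01 Å too short, which counts as a hit. The finished ring has C1-C3 measuring 1.44 Å at the product end of the path.

And the carbon-oxygen contact? The same structure has O9-C5 measuring 2.26 Å at the transition state. The forecast of 2.45 Å for O9-C5 turned out 0.19 Å too long. The ring ends with O9-C5 measuring 1.34 Å at the product end of the path.

Which of the two distances carries the motion across the saddle? Of the stretching of the two forming bonds in the imaginary mode, C1-C3 makes up 67%.

Distances leave a question open: how much bonding is present at them? Charges are IAO charges and bond orders are Wiberg bond orders in the IAO basis, at B3LYP-D3(BJ)/def2-SVP. The two forming bonds carry a C1-C3 bond order of 0.26 at the transition state and an O9-C5 bond order of 0.23. What of the bonds already present in the two molecules? The transition state has an N6-O9 bond order of 1.40, a C1-N6 bond order of 2.09 and a C3-C5 bond order of 2.58. How much of the road to the product does that represent? C1-C3 has covered 22% of the way to its product bond order at the transition state, and O9-C5 has covered 20% of the way to its product bond order. The two forming bonds have made 21% of their change in bond order on average. C1-C3 and O9-C5 are about equally far along at the transition state.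

That leaves the look of the transition state as a whole. The blind forecast that the transition state would be early holds: this is an early transition state.

Which pair of frontier orbitals stands closer in energy? The gap from the HOMO of partner B to the LUMO of partner A at B3LYP-D3(BJ)/def2-SVP, 5.8 eV, is smaller than the gap from the HOMO of partner A to the LUMO of partner B at B3LYP-D3(BJ)/def2-SVP, 7.6 eV. The two orbitals of that pairing are the HOMO of partner B at -7.3 eV at B3LYP-D3(BJ)/def2-SVP and the LUMO of partner A at -1.5 eV at B3LYP-D3(BJ)/def2-SVP.

Energies come next, and they need a stated convention: unless something else is named, barriers are counted from the separated molecules and given in free energy (harmonic, 1 atm), in the gas phase, at ωB97M-V/def2-TZVP//B3LYP-D3(BJ)/def2-SVP. How much is released over the whole step? The calculation gives a -63.5 kcal/mol reaction energy at ωB97M-V/def2-TZVP//B3LYP-D3(BJ)/def2-SVP in the gas phase, in free energy (harmonic, 1 atm), between the separate, relaxed molecules of the two sides. What does a surrounding medium do to the climb? Going from the gas phase to the SMD (solvation model based on density) continuum model of acetonitrile at B3LYP-D3(BJ)/def2-SVP, in electronic energy, raises the barrier, counted from the separated molecules, by 1.9 kcal/mol. Going from the gas phase to a conductor-like polarizable continuum model of toluene at B3LYP-D3(BJ)/def2-SVP, in electronic energy, moves the barrier, counted from the separated molecules, by 0.9 kcal/mol: the two values count as about the same.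

There remains the height of the barrier itself. With the saddle point and the minima on both sides kept as optimised at B3LYP-D3(BJ)/def2-SVP, the barrier in free energy (harmonic, 1 atm) above the separated molecules in the gas phase comes to 24.7 kcal/mol at B3LYP-D3(BJ)/def2-SVP, 28.1 kcal/mol at M06-2X/6-31G(d), 28.2 kcal/mol at ωB97X-D/def2-SVP, 30.8 kcal/mol at ωB97X-D/def2-TZVP and 28.4 kcal/mol at ωB97M-V/def2-TZVP. The blind forecast of 26.0 kcal/mol for the barrier in free energy (harmonic, 1 atm) above the separated molecules at ωB97M-V/def2-TZVP//B3LYP-D3(BJ)/def2-SVP in the gas phase turned out 2.4 kcal/mol too low.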